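How high is the climb in this step, `c1cc(-[n:6]2[n:3][n:7][cH:1][n:9]2)co1>>c1cc([N-:6][N+:9]#[CH:1])co1.[N:7]#[N:3]`, and what does its transition state look like?

Seeing the ring, the forecaster reasoned that its delocalized system should cost a lot of stabilization to break. As drawn, from left to right, this step is a loss of dinitrogen from a 2-substituted tetrazole to a nitrile imine.

Let us read the drawing slowly, since everything else starts from it. The reactant holds a five-membered ring of four nitrogens and one carbon. Going round that ring, the atoms run N6, N3, N7, C1, N9. N6 carries a furan ring, and C1 carries a hydrogen. Two drawn bonds break, C1-N7 and N6-N3. The atoms N3 and N7 leave as dinitrogen, drawn with a triple bond between them. The atoms N6, N9 and C1 stay on the furan ring as an open chain. In that chain N6 is drawn negative, N9 positive, and N9 is triply bonded to C1.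

Now the cost. It reasoned that the payback from the new triple bonds would come mostly past the transition state. It thought the furan ring could delocalize the negative charge on N6 and should help only a little. The unsubstituted C1 would offer no help, and the forecaster concluded that the barrier should carry the loss of the ring nearly unrelieved.

Next, the shape of the saddle point. The forecaster argued that C1-N7 should break more readily than N6-N3, and it expected the rupture of C1-N7 to allow the triple bond from C1 to N9. It expected C1-N7 to be the more stretched of the two at the transition state, with N6-N3 the less stretched. The forecaster reasoned that an unfavourable energy change and a costly climb should place the transition state late along the path.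

Now we can turn to the calculation, and one convention comes ahead of any energy: energies are given in electronic energy at ωB97M-V/def2-TZVP//B3LYP-D3(BJ)/def2-SVP in the gas phase and a barrier is counted from the minimum at the reactant end of the path, unless something else is named. The energy balance of the step is a reaction energy of 21.2 kcal/mol in electronic energy between the minima at the two ends of the path at ωB97M-V/def2-TZVP//B3LYP-D3(BJ)/def2-SVP in the gas phase.

And the climb itself? The saddle point on this path has a single imaginary frequency of 474i cm-1. With the saddle point and the minima on both sides kept as optimised at B3LYP-D3(BJ)/def2-SVP, the barrier in electronic energy above the minimum at the reactant end of the path in the gas phase comes to 40.9 kcal/mol at B3LYP-D3(BJ)/def2-SVP, 40.6 kcal/mol at B3LYP/6-31G(d), 48.2 kcal/mol at ωB97X-D/6-311+G(d,p), 51.7 kcal/mol at ωB97X-D/def2-SVP and 48.6 kcal/mol at ωB97M-V/def2-TZVP. The blind forecast of 42.0 kcal/mol for the barrier in electronic energy above the minimum at the reactant end of the path at ωB97M-V/def2-TZVP//B3LYP-D3(BJ)/def2-SVP in the gas phase came out 6.6 kcal/mol too low.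

Let us look at the two breaking bonds one at a time. The carbon-nitrogen bond starts from C1-N7 at 1.35 Å at the reactant end of the path and stands at C1-N7 at 1.78 Å at the transition state. The forecast of 2.05 Å for C1-N7 came out 0.27 Å too long. The nitrogen-nitrogen bond of the ring starts from N6-N3 at 1.33 Å at the reactant end of the path and stands at N6-N3 at 2.27 Å at the transition state. The forecast of 1.85 Å for N6-N3 came out 0.42 Å too short.

Lengths are only one measure, so let us ask how far the bonding has moved. By bond order is meant the Wiberg bond order in the IAO basis, by charge the IAO charge, at B3LYP-D3(BJ)/def2-SVP. The saddle point shows C1-N7 with a bond order of 0.54 at the transition state and N6-N3 with a bond order of 0.26. Beside these stand C1-N9 with a bond order of 1.89 and N3-N7 with a bond order of 2.56. The atoms leaving as dinitrogen can be followed by charge as well. For N7 the calculation has a charge of -0.20 e on N7 at the reactant end of the path and a charge of -0.02 e on N7 at the transition state. For N3 it has a charge of -0.10 e on N3 at the reactant end of the path and a charge of -0.03 e on N3 at the transition state.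

The motion across the saddle point is the next thing to look at. C1-N7 makes up 93% of the stretching of the two breaking bonds in the imaginary mode, and N6-N3 makes up 7% of the stretching of the two breaking bonds in the imaginary mode. Along the path N6-N3 changes before C1-N7. The path runs in two stages through a single transition state, with no minimum between them.

That leaves the position of the saddle point on the path. C1-N7 has made 61% of its change in bond order at the transition state, and N6-N3 has made 80% of its change in bond order. The two breaking bonds have made 70% of their change in bond order on average, and the blind forecast that the transition state would be late holds: the transition state is late.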